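`C1CO[B:7]([CH:2]2CC2)O1.C1CC1[C:9](=[O:8])[OH:3]`

The first reactant is built on a five-membered ring of two carbons, two oxygens and one boron atom. That boron, B7, carries a cyclopropyl ring through the ring carbon C2. The second reactant is a carboxylic acid: C9 carries another cyclopropyl ring, a double bond to O8 and a single bond to O3, and O3 bears H3. The reaction as drawn is `C1CO[B:7]([CH:2]2CC2)O1.C1CC1[C:9](=[O:8])[OH:3]>>C1CO[B:7]([O:8][C:9](C2CC2)=[O:3])O1.C1C[CH2:2]1`. As drawn, from left to right, this step is a protonolysis of a carbon-boron bond by a carboxylic acid through a six-membered ring. B7-O8 and C2-H3 form, while B7-C2 and H3-O3 break. In the drawing, C9-O8 drops to a single bond and O3-C9 rises to a double bond.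

From these structures the forecaster reasoned that B7 would still offer an empty site. O8 should then donate to B7 as the complex tightens. That donation should lengthen B7-C2 and pile electron density on C2. Proton delivery to a carbon was expected to be harder than to a heteroatom, so H3-O3 should loosen ahead of the formation of C2-H3. B7-C2 was expected to break only as the proton lands. The forecaster concluded that the path would run in two stages around one saddle point: association of O8 with B7, then proton transfer with cleavage of B7-C2. The forecaster judged that strong reorganisation and partial carbanion character at C2 would fix the height of the barrier. The pull toward the strong boron-oxygen bond should keep the transition state central.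

The setting, unless another is named: electronic energy, B3LYP-D3(BJ)/def2-SVP, the gas phase, with a barrier measured from the complex of the two partners. The bond orders are of Wiberg's kind, in the IAO basis. B7 and O8 are the pair to watch on the climb: once 25% of the stretch of the path in which the bonds change lies behind, the electronic energy at B3LYP-D3(BJ)/def2-SVP in the gas phase has come to 8.1 kcal/mol above the complex of the two partners; B7-O8 measures 1.88 Å (bond order 0.37), C2-H3 measures 2.05 Å (0.03), B7-C2 measures 1.58 Å (0.92), H3-O3 measures 0.99 Å (0.76).

Where does the transition state lie? The transition state lies at 65% of the stretch of the path in which the bonds change. On its position, the blind forecast that the transition state would be central holds: early or late is judged here by the bond orders: on average the four forming and breaking bonds have come 57% of their way at the transition state (early under 40%, late over 60%), which makes it central; the place on the way, in per cent of the stretch, is a second measure. B7-C2 is the bond to compare there. B7-O8 is further along than B7-C2 at the transition state, and H3-O3 is further along than B7-C2 at the transition state.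

How high does the saddle point stand? The calculation gives a 26.8 kcal/mol barrier at ωB97M-V/def2-TZVP//B3LYP-D3(BJ)/def2-SVP in the gas phase, in electronic energy, above the complex of the two partners. Beside it stands a 24.7 kcal/mol barrier at B3LYP-D3(BJ)/def2-SVP in the gas phase, in electronic energy, above the complex of the two partners. The blind forecast of 32.0 kcal/mol for the barrier in electronic energy above the complex of the two partners at B3LYP-D3(BJ)/def2-SVP in the gas phase turned out 7.3 kcal/mol too high.

Do H3-O3 and C2-H3 change one after the other? The blind forecast that H3-O3 would change before C2-H3 along the path does not hold: along the path H3-O3 and C2-H3 change together. H3-O3 is half changed at 62% of the stretch of the path in which the bonds change, and C2-H3 is half changed at 65% of that stretch. For the path as a whole, the blind forecast that the path would run in two stages does not hold: along the path the bonds change in one stage.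

B7-C2 and H3-O3 are the bonds to read next: once 99% of the stretch of the path in which the bonds change lies behind, the electronic energy at B3LYP-D3(BJ)/def2-SVP in the gas phase has come to 8.2 kcal/mol above the complex of the two partners; B7-O8 measures 1.39 Å (bond order 0.99), C2-H3 measures 1.08 Å (0.85), B7-C2 measures 2.46 Å (0.08), H3-O3 measures 1.95 Å (0.03). The point at 99% of that stretch is not the path's end: its energy stands 21.0 kcal/mol above the minimum at the product end of the path. The step comes out with a -12.8 kcal/mol reaction energy at B3LYP-D3(BJ)/def2-SVP in the gas phase, in electronic energy, between the minima at the two ends of the path.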